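Reading `C[C:3]1=[C:1](Oc2ccccc2)[C@H:6]2CC[C@@H:2]1[C:9]2=[O:4]>>C[C:3]1=[CH:2]CC[CH:6]=[C:1]1Oc1ccccc1.[C-:9]#[O+:4]` from the left, a phenoxy group sits on C1 and a methyl group on C3, the two carbons of the double bond in the bicyclic skeleton. C1 is joined to the bridgehead C6, C3 to the bridgehead C2, and each bridgehead carries one hydrogen. Between these bridgeheads runs a one-carbon bridge, the ketone carbon C9 with its oxygen O4; the other bridge is a pair of methylene groups. On the right, C9 and O4 stand apart as carbon monoxide. C6-C9 breaks and C2-C9 breaks. C6-C1 rises to a double bond, C3-C2 rises to a double bond, and C1-C3 drops to a single bond, while C9-O4 rises to a triple bond. The phenoxy group stays on C1 and the methyl group on C3, in a six-membered ring that now holds two double bonds.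

The step drawn here, read from left to right, is a cheletropic loss of carbon monoxide from a cyclic ketone to a diene.

The saddle point and the minima on both sides were optimised at B3LYP-D3(BJ)/def2-SVP in the gas phase, and every other level below is a single point on those geometries. Two questions stand open. How high is the barrier to the loss of carbon monoxide, and how far does that number differ from level to level?

Throughout, energies are given in electronic energy at B3LYP-D3(BJ)/def2-SVP in the gas phase, unless something else is named, and a barrier is counted from the reactant at its lowest located minimum. For the step as drawn, the calculation gives a barrier in electronic energy above the reactant at its lowest located minimum at B3LYP-D3(BJ)/def2-SVP in the gas phase that comes to 33.8 kcal/mol. Beside that barrier stands a 10.4 kcal/mol reaction energy in electronic energy between the separate, relaxed molecules of the two sides at B3LYP-D3(BJ)/def2-SVP in the gas phase.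

The dispersion term is the first thing to separate off. The step then carries a barrier in electronic energy above the reactant at its lowest located minimum at B3LYP/def2-SVP//B3LYP-D3(BJ)/def2-SVP in the gas phase that comes to 34.2 kcal/mol. Alongside it stands a 5.9 kcal/mol reaction energy in electronic energy between the separate, relaxed molecules of the two sides at B3LYP/def2-SVP//B3LYP-D3(BJ)/def2-SVP in the gas phase. At B3LYP-D3(BJ)/def2-SVP, in electronic energy, the D3(BJ) dispersion term moves the barrier, counted from the reactant at its lowest located minimum, by 0.4 kcal/mol, which counts as about the same.

Next comes a change of basis set, with the dispersion term kept. Here the step carries a barrier in electronic energy above the reactant at its lowest located minimum at B3LYP-D3(BJ)/6-31G(d)//B3LYP-D3(BJ)/def2-SVP in the gas phase that comes to 32.7 kcal/mol. The same single point has a 10.8 kcal/mol reaction energy in electronic energy between the separate, relaxed molecules of the two sides at B3LYP-D3(BJ)/6-31G(d)//B3LYP-D3(BJ)/def2-SVP in the gas phase. Set against B3LYP-D3(BJ)/def2-SVP, B3LYP-D3(BJ)/6-31G(d)//B3LYP-D3(BJ)/def2-SVP lowers the barrier, counted from the reactant at its lowest located minimum, by 1.1 kcal/mol, both in electronic energy in the gas phase.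

A different functional and basis set come in with the following single point, which yields a barrier in electronic energy above the reactant at its lowest located minimum at M06-2X/6-311+G(d,p)//B3LYP-D3(BJ)/def2-SVP in the gas phase that comes to 34.5 kcal/mol. Its companion is a 5.4 kcal/mol reaction energy in electronic energy between the separate, relaxed molecules of the two sides at M06-2X/6-311+G(d,p)//B3LYP-D3(BJ)/def2-SVP in the gas phase. Set against B3LYP-D3(BJ)/def2-SVP, M06-2X/6-311+G(d,p)//B3LYP-D3(BJ)/def2-SVP moves the barrier, counted from the reactant at its lowest located minimum, by 0.8 kcal/mol, which counts as about the same, both in electronic energy in the gas phase.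

The remaining two single points share one functional and differ in basis set. The first of them yields a barrier in electronic energy above the reactant at its lowest located minimum at ωB97X-D/6-311+G(d,p)//B3LYP-D3(BJ)/def2-SVP in the gas phase that comes to 39.6 kcal/mol. Its companion is a 10.4 kcal/mol reaction energy in electronic energy between the separate, relaxed molecules of the two sides at ωB97X-D/6-311+G(d,p)//B3LYP-D3(BJ)/def2-SVP in the gas phase. Set against B3LYP-D3(BJ)/def2-SVP, ωB97X-D/6-311+G(d,p)//B3LYP-D3(BJ)/def2-SVP raises the barrier, counted from the reactant at its lowest located minimum, by 5.8 kcal/mol, both in electronic energy in the gas phase. The second yields a barrier in electronic energy above the reactant at its lowest located minimum at ωB97X-D/def2-TZVP//B3LYP-D3(BJ)/def2-SVP in the gas phase that comes to 39.4 kcal/mol. Its companion is a 9.3 kcal/mol reaction energy in electronic energy between the separate, relaxed molecules of the two sides at ωB97X-D/def2-TZVP//B3LYP-D3(BJ)/def2-SVP in the gas phase. Set against B3LYP-D3(BJ)/def2-SVP, ωB97X-D/def2-TZVP//B3LYP-D3(BJ)/def2-SVP raises the barrier, counted from the reactant at its lowest located minimum, by 5.6 kcal/mol, both in electronic energy in the gas phase.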